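`C#[CH:5].C[C:2](C)=[CH:6]N`

Note to self: read the drawing first. C2 carries two methyl groups and sits in a double bond to C6. C6 carries an amino group and one hydrogen. The other partner is acetylene: C5 is an alkyne carbon, and H5 is the hydrogen on it. The step as drawn is `C#[CH:5].C[C:2](C)=[CH:6]N>>C#[C:5][CH:6](N)[CH:2](C)C`. So two bonds form, C2-H5 and C6-C5, and one breaks, C5-H5, while C2-C6 drops to a single bond. In the drawn product C5 keeps its triple bond and sits on C6, next to the amino group, and C2 carries the former H5 and its two methyl groups. At the transition state the reacting atoms form a ring of four atoms: C5, H5, C2 and C6.

From the structures alone, the forecaster reasoned that the amino group on C6 would push electron density onto C2. It reasoned that C2 would be the basic end of the double bond, and that C6 would tolerate a developing positive charge. The forecaster judged that the alkyne hydrogen would be the most acidic carbon-bound hydrogen on offer. The carbon left behind should be a soft, acetylide-like nucleophile. C2 should therefore reach for H5 while C6-C5 was still long. It reasoned that the two methyl groups on C2 would favour early hydrogen movement toward C2. The forecaster expected C5-H5 to change before C6-C5. The carbon-carbon bond should close only once positive character at C6 and negative character at C5 had developed. The forecaster pictured a late transition state, with the hydrogen transfer largely done and the carbon-carbon bond just starting. It expected two stages along the path through the one saddle point: hydrogen transfer, then carbon-carbon closure on the way down. The forecaster argued that a four-centre step should be costly because the migrating hydrogen would be poorly bonded to both carbons. It guessed a figure for that barrier.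

Now the calculation. The level is B3LYP-D3(BJ)/def2-SVP in the gas phase and the energies are given in electronic energy, unless something else is named; a barrier is counted from the complex of the two partners. The bond orders are of Wiberg's kind, in the IAO basis and the charges are IAO charges.

Three bonds to keep an eye on: C2-H5, C6-C5 and C5-H5. The opening stop lies near the start of the stretch in which they change. At 2% of the stretch of the path in which the bonds change the electronic energy at B3LYP-D3(BJ)/def2-SVP in the gas phase is 29.2 kcal/mol above the complex of the two partners, with C2-H5 at 1.81 Å (bond order 0.08), C6-C5 at 2.73 Å (0.05), C5-H5 at 1.13 Å (0.84).

Where is the top of the climb? The transition state lies at 21% of the stretch of the path in which the bonds change. What do the three bonds look like up there? At 21% of the stretch of the path in which the bonds change the electronic energy at B3LYP-D3(BJ)/def2-SVP in the gas phase is 56.0 kcal/mol above the complex of the two partners, with C2-H5 at 1.16 Å (bond order 0.69), C6-C5 at 2.72 Å (0.10), C5-H5 at 1.87 Å (0.16).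

How high is that top? The calculation gives a barrier in electronic energy above the complex of the two partners at B3LYP-D3(BJ)/def2-SVP in the gas phase that comes to 56.0 kcal/mol. Right beside it stands a barrier in electronic energy above the complex of the two partners at ωB97M-V/def2-TZVP//B3LYP-D3(BJ)/def2-SVP in the gas phase that comes to 55.8 kcal/mol. On the height, the blind forecast of 38.0 kcal/mol for the barrier in electronic energy above the complex of the two partners at B3LYP-D3(BJ)/def2-SVP in the gas phase lies 18.0 kcal/mol under the calculated value. As for the placing of the saddle point, the blind forecast that the transition state would be late does not hold: judged by how far the bond changes have come, the transition state is central.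

At the saddle point the bonds can be compared pair by pair. C2-H5 is further along than C6-C5 at the transition state, and at the transition state, C5-H5 is further along than C6-C5.

Next question: where along the stretch does each bond pass its midpoint? C5-H5 is half changed at 11% of the stretch of the path in which the bonds change, and C2-H5 is half changed at 13% of that stretch. C6-C5 is half changed at 74% of that stretch. Now the bonds as a sequence. Along the path C5-H5 and C2-H5 change together, and along the path C6-C5 lags behind C2-H5. Concerning the sequence, the blind forecast that C5-H5 would change before C6-C5 along the path holds: along the path C5-H5 changes before C6-C5. The forecast that the path would run in two stages does not hold: the path has a single stage.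

One more stop, with the contact between the two partners as the thing to look at. At 76% of the stretch of the path in which the bonds change the electronic energy at B3LYP-D3(BJ)/def2-SVP in the gas phase is 39.4 kcal/mol above the complex of the two partners, with C2-H5 at 1.09 Å (bond order 0.91), C6-C5 at 2.03 Å (0.55), C5-H5 at 2.35 Å (0.00). The point at 76% of that stretch is not the path's end: its energy stands 58.2 kcal/mol above the minimum at the product end of the path. The path as a whole has a reaction energy in electronic energy between the minima at the two ends of the path at B3LYP-D3(BJ)/def2-SVP in the gas phase that comes to -18.8 kcal/mol.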